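How do I work out which bonds are made and which are broken when this azide reacts: `Fc1cccc(-c2ccc[n:4][c:2]2[N:5]=[N+:1]=[N-:6])c1>>Fc1cccc(-c2ccc[n:4]3[n:6][n:1][n:5][c:2]23)c1`?

N4-N6 is the bond to make, and it joins the ring nitrogen N4 to N6, the end atom of the azide chain. The step drawn here, read from left to right, is an azide-tetrazole ring closure.

Take the two sides in turn. On the left stands `[N-:6]=[N+:1]=[N:5][c:2]1[n:4]cccc1-c1cccc(F)c1`, a pyridine whose ring nitrogen is N4. The carbon beside that nitrogen, C2, carries the azide group, a chain of three nitrogens: N5 sits on C2, N1 is the central atom and N6 is the end atom. The drawing gives N1 a formal positive charge and N6 a formal negative charge. The ring carbon on the far side of C2 carries a phenyl ring, and that ring has a fluorine meta to the link between the two rings.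

On the right stands `Fc1cccc(-c2ccc[n:4]3[n:6][n:1][n:5][c:2]23)c1`, again a single molecule, an isomer of the left side. Its formal charges are gone from the drawing, and no bond is drawn as broken, as every atom of the azide chain stays in the molecule. The new bond N4-N6 closes a five-membered ring of four nitrogens and one carbon, a tetrazole ring, and this ring shares N4 and C2 with the six-membered ring. N4 now carries three ring bonds. C2-N5, a single bond in the azide, gains double-bond character in the product.

The class is one in which one molecule becomes another; the two reaction energies told here are taken between the reactant and the product, each at its lowest located minimum, as the product side's energy less the reactant side's; a single level serves throughout, B3LYP-D3(BJ)/def2-SVP in the gas phase, for geometries and harmonic frequencies too. This step's reaction energy is -1.3 kcal/mol in electronic energy and -0.1 kcal/mol with zero-point energy: a correction of +1.2 kcal/mol. The correction is a change in zero-point energy, the energy that every vibration keeps even at absolute zero: as many molecules leave as entered, and what changes is how stiff the vibrations are. Over 14,077 computed steps of every class in which one molecule becomes another (up to 26 non-hydrogen atoms), the median correction is 0.0 kcal/mol, four in five from -0.9 kcal/mol to +1.8 kcal/mol; where no class is known, nothing is added to the electronic reaction energy; keep a margin of 1.8 kcal/mol. Within the class, over 401 counted steps, the correction has its median at +1.0 kcal/mol; +0.9 kcal/mol to +1.7 kcal/mol holds four of five; the step told here stands inside that range. To estimate the reaction energy with zero-point energy of a further step of this class, add 1.0 kcal/mol to its electronic reaction energy and allow 0.7 kcal/mol, that range's farthest reach from its median; both margins are on the correction between the two kinds of energy, neither on the level's own error. On this step the coarser rule adds nothing: -1.3 kcal/mol against -0.1 kcal/mol computed, 1.2 kcal/mol apart, inside the coarser rule's margin of 1.8 kcal/mol. The class's rule on this step: -1.3 kcal/mol plus 1.0 kcal/mol gives -0.3 kcal/mol, 0.2 kcal/mol from the computed -0.1 kcal/mol, inside the class's margin of 0.7 kcal/mol; the nearer estimate is the class's.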